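`C/[N+:2]([CH2-:5])=[CH:6]/[C:7](C)=O.CO[CH:8]=[CH2:3]`

What happens to the two new bonds of this ring closure when we swap the methyl group on C6 for an acetyl group?

Let us put the acetyl member on the board: `C/[N+:2]([CH2-:5])=[CH:6]/[C:7](C)=O.CO[CH:8]=[CH2:3]>>CO[C@H:8]1[C@@H:6]([C:7](C)=O)[N:2](C)[CH2:5][CH2:3]1`. In the dipole `C/[N+:2]([CH2-:5])=[CH:6]/[C:7](C)=O`, C5 is a methylene end with a formal negative charge, N2 bears the formal positive charge, and N2 is double-bonded to C6. C6 carries the acetyl group through C7. The alkene `CO[CH:8]=[CH2:3]` has its methoxy group on C8. C6-C8 forms, C5-C3 forms, C8-C3 and N2-C6 each drop to a single bond, and a five-membered ring closes. The methyl member is drawn beside it: `C/[N+:2]([CH2-:5])=[CH:6]/C.CO[CH:8]=[CH2:3]>>CO[C@@H:8]1[C@H:6](C)[N:2](C)[CH2:5][CH2:3]1`. The one group we changed stands directly on C6, an atom that gains a bond, and C5 sits at the other end of the dipole.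

We have two questions on the board. How high is each barrier, and how far has each new bond come at the transition state?

The setting, unless another is named: electronic energy, ωB97M-V/def2-TZVP//B3LYP-D3(BJ)/def2-SVP, the gas phase, with a barrier measured from the separated molecules. We start with the two barriers: from the acetyl member to the methyl member the barrier in electronic energy above the separated molecules at ωB97M-V/def2-TZVP//B3LYP-D3(BJ)/def2-SVP in the gas phase goes down by 1.8 kcal/mol, from 7.2 kcal/mol to 5.4 kcal/mol.

Now we look inside each transition state. Bond orders are Wiberg bond orders in the IAO basis and charges are IAO charges, at B3LYP-D3(BJ)/def2-SVP. We begin at the atom that carries the changed group, with the bond it gains. The share of its change in bond order that C6-C8 has made at the transition state of the methyl member, 24%, is larger than that at the transition state of the acetyl member, 18%. On that carbon itself, the charge on C6 at the transition state of the methyl member, -0.16 e, is more positive than that at the transition state of the acetyl member, -0.23 e. At its partner in the new bond, the charge on C8 at the transition state of the acetyl member, 0.07 e, is more positive than that at the transition state of the methyl member, 0.01 e.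

Then we cross to the methylene end of the dipole and the other new bond. The share of its change in bond order that C5-C3 has made at the transition state of the methyl member, 30%, is smaller than that at the transition state of the acetyl member, 46%. Looking at the two carbons of this bond, the charge on C5 at the transition state of the methyl member, -0.27 e, is more negative than that at the transition state of the acetyl member, -0.17 e, and the charge on C3 at the transition state of the acetyl member, -0.36 e, and that at the transition state of the methyl member, -0.35 e, are about the same.

Within the acetyl member alone, at the transition state of the acetyl member, C5-C3 is further along than C6-C8. As for the place of the saddle point on the path, the transition state is early in both members.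

Where does each reaction end up? The reaction energy in electronic energy between the separate, relaxed molecules of the two sides at ωB97M-V/def2-TZVP//B3LYP-D3(BJ)/def2-SVP in the gas phase for the acetyl member, -53.4 kcal/mol, is higher than that for the methyl member, -67.2 kcal/mol.

We also take the barriers at the geometry's own level: the barrier in electronic energy above the separated molecules at B3LYP-D3(BJ)/def2-SVP in the gas phase for the acetyl member, 1.2 kcal/mol, and that for the methyl member, 1.5 kcal/mol, are about the same.

Does the progress of C5-C3 at the transition state go along with the barrier here?

In this pair the lower barrier in electronic energy above the separated molecules at ωB97M-V/def2-TZVP//B3LYP-D3(BJ)/def2-SVP in the gas phase goes with the smaller share of its change in bond order that C5-C3 has made at the transition state.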